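On the board we have an open chain: a methyl ketimine joined through a methylene group to a nitrogen that carries an amino group and an amidine carbon. The product holds a three-membered ring of two carbons and one nitrogen, with the amidine now on the former imine nitrogen.

`[H]/N=[C:8](\N)[N:9](N)C/[C:3](C)=[N:1]\[H]>>[H]/N=[C:8](\N)[NH:1][C:3]1(C)C[N:9]1N`

N9-C3 and C8-N1 form, N9-C8 breaks.

Reactant end of the path, transition state, product end: in that order, the labelled atoms' IAO charges, at B3LYP-D3(BJ)/def2-SVP, in e: C3 0.17, 0.24, 0.20; N1 -0.44, -0.60, -0.37; C8 0.34, 0.35, 0.36; N9 -0.11, 0.06, -0.22.

N9 is the chain nitrogen that bears the amino group and ends up in the small ring, while N1 is the imine nitrogen next to the methyl-bearing carbon C3. For these two atoms, N9 is more positive at the transition state than at either end of the path: by 0.17 e than at the reactant end, by 0.28 e than at the product end; N1 is more negative at the transition state than at either end of the path: by 0.16 e than at the reactant end, by 0.23 e than at the product end.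

The Wiberg bond orders (IAO basis, at B3LYP-D3(BJ)/def2-SVP) of the bonds that change, again at the reactant end of the path, the transition state and the product end: N9-C3 0.02, 0.79, 0.93; C8-N1 0.00, 0.50, 1.08; N9-C8 1.10, 0.73, 0.01; C3-N1 1.95, 1.09, 0.99.

N9-C3 is the bond that closes the ring between the amino-bearing nitrogen and the imine carbon, and N9-C8 is the link from that nitrogen to the amidine carbon. We read from the calculation that among the bonds that form or break the one furthest along at the transition state is N9-C3, which forms, at 85% of its change in bond order; the one least far along is N9-C8, which breaks, at 34%.

A synchronicity of 1 would mean that the bonds that form or break (N9-C3, C8-N1 and N9-C8) have all gone through the same share of their change in bond order at the transition state; it is 0.73, and the bonds that only change their order are not counted in it.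

Added up over the changing bonds that end at one atom, the Wiberg orders at the reactant end of the path, at the transition state and at the product end come to: N9 (N9-C3 and N9-C8): 1.12, 1.52, 0.94, highest at the transition state; N1 (C8-N1 and C3-N1): 1.95, 1.59, 2.07, lowest at the transition state.

Where a labelled nitrogen or oxygen atom with two or more changing bonds is more positive at the transition state than at either end of the path, the sum of these bonds' orders is highest at the transition state, by 0.10 or more against both ends, in 97 of every 100 such atoms in the steps computed for this set as this one was, neither highest nor lowest by that much in 2, and lowest in 1; N9 belongs to the 97 with the highest sum at the transition state.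

The amidine carbon C8 passes from one nitrogen to the other through a ring of four reacting atoms, C3, N1, C8 and N9. For this passage the calculation gives a barrier of 65.5 kcal/mol in electronic energy above the minimum at the reactant end of the path at ωB97M-V/def2-TZVP//B3LYP-D3(BJ)/def2-SVP in the gas phase.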